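The step as drawn is `C1CNC[C@@H]2N(c3cn[c:7]([Cl:3])c(c3)C)C[C@@H]21.c1ccn[n-:1]1>>c1c(N2[C@@H]3[C@@H](CCNC3)C2)cc(C)[c:7](-[n:1]2cccn2)n1.[Cl-:3]`. The substrate `C1[C@@H]2CCNC[C@@H]2N1c1cn[c:7]([Cl:3])c(C)c1` is built on a six-membered aromatic ring that holds one nitrogen atom. On that ring C7 bears Cl3, and its two ring neighbours are the ring nitrogen and the carbon that carries the methyl group. The ring carbon next but one to the methyl-bearing carbon carries a bicyclic amine, bonded through one of its nitrogen atoms. The pyrazolide `n1[n-:1]ccc1` is a five-membered ring with two adjacent nitrogen atoms. Its formal negative charge stands on N1. Between the two sides of the equation C7-N1 forms and C7-Cl3 breaks, and Cl3 appears as the chloride anion. The change drawn is an attack by an anion on a halogen-bearing aromatic carbon.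

How high is the barrier of this step? Does the figure change with the kind of energy? And from where is it counted?

For all that comes next, barriers count from the separated molecules, in gas-phase electronic energy, save where noted. OrbMol v2 (a neural network potential) produced both energies and geometries. For the saddle point of this step the calculation shows a barrier of 6.0 kcal/mol in electronic energy above the separated molecules. The path was followed from a single starting conformer.

That figure is a bare electronic energy. The next kind of energy available here is the free energy, with its low modes treated after Grimme. In that treatment each vibration's entropy lies between that of a harmonic oscillator and that of a free rotor, the softer the vibration the closer to the rotor, while zero-point energy and enthalpy stay harmonic. Free energy (298 K and 1 atm, low modes treated after Grimme) instead of electronic energy raises the barrier from the separate molecules by 12.5 kcal/mol. The saddle point carries a barrier of 18.5 kcal/mol in free energy above the separated molecules.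

What changes when the zero of the count is moved? The same saddle point also carries a barrier of 30.3 kcal/mol in electronic energy above the two partners' complex. From the complex of the two partners the electronic barrier is 24.3 kcal/mol higher than from the separate molecules. The free-energy figure for that zero is a barrier of 29.8 kcal/mol in free energy above the partners' complex.

The step has a reaction energy of -23.6 kcal/mol in electronic energy from the first minimum to the last, where the products stay together as one complex (a count from the complex of the reactants, not from the separated molecules). The potential approximates ωB97M-V/def2-TZVPD. The energy of the saddle point was lowered by three tenths of a kcal/mol, to agree with DFT on steps of this kind.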